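The forecaster's first thought on seeing `[BH3-:8][NH3+:7].Fc1ccc(C[CH:6]=[O:2])cc1>>[BH2:8][NH2:7].Fc1ccc(C[CH2:6][OH:2])cc1` concerned the two hydrogens, H8 on boron and H7 on nitrogen, and the aldehyde group that would take them up. As drawn, from left to right, this step is a transfer of two hydrogens from an amine borane to a carbonyl group. Partner A is `[BH3-:8][NH3+:7]`, which bears H8, N7, B8 and H7, and partner B is `[O:2]=[CH:6]Cc1ccc(F)cc1`, which bears O2 and C6. The labels say what must change: H8-C6 and H7-O2 form, H7-N7 and B8-H8 break, and C6-O2 drops to a single bond. C6 carries one hydrogen and a methylene group, and that methylene group links it to the fluorinated ring.

The forecaster reasoned that the two transfers would complement each other electronically. It argued that the step should avoid charged intermediates. The forecaster judged that the aldehyde carbon should be open and fairly electrophilic. It thought that the ring would add only a weak inductive pull through the methylene group. The forecaster concluded that such an aldehyde should react readily. It guessed a definite barrier from that, counted from the complex of the two partners.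

The lengths came from a second line of thought. The forecaster reasoned that the hydrogen going from boron to carbon would do the main work and would move ahead of the one going from nitrogen to oxygen. It expected B8-H8 to be strongly stretched at the saddle point, while it expected H7-N7 to lengthen only slightly. The forecaster concluded that one hydrogen moved on and the other held back would place the saddle point centrally between complex and product.

What has to be known first is how many stages the path has. The path runs in one stage, with a single imaginary frequency of 751i cm-1.

Then the two bonds that break, each at both of its points. The optimised structures have H7-N7 measuring 1.03 Å at the reactant end of the path, then H7-N7 measuring 1.15 Å at the transition state. The forecast of 1.15 Å for H7-N7 is exactly the calculated value and counts as a hit. On the boron side the geometry has B8-H8 measuring 1.23 Å at the reactant end of the path, then B8-H8 measuring 1.38 Å at the transition state. The forecast of 1.35 Å for B8-H8 is 0.03 Å shorter than the calculated value and counts as a hit. And the two bonds that form? The calculation has H8-C6 measuring 1.37 Å and H7-O2 measuring 1.37 Å. Beside these stand H8-C6 measuring 1.11 Å at the product end of the path and H7-O2 measuring 0.97 Å.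

Which pair of frontier orbitals lies closer? The gap from the HOMO of partner A to the LUMO of partner B at B3LYP-D3(BJ)/def2-SVP, 6.5 eV, is smaller than the gap from the HOMO of partner B to the LUMO of partner A at B3LYP-D3(BJ)/def2-SVP, 6.9 eV.

Now the energies. Unless something else is named, an energy here is an electronic energy at ωB97M-V/def2-TZVP on geometries from B3LYP-D3(BJ)/def2-SVP in the gas phase, and a barrier is counted from the complex of the two partners. Across the whole step the calculation has a reaction energy in electronic energy between the minima at the two ends of the path at ωB97M-V/def2-TZVP//B3LYP-D3(BJ)/def2-SVP in the gas phase that comes to -19.3 kcal/mol. What does it cost to bring the partners into shape? The electronic distortion energy of partner A at B3LYP-D3(BJ)/def2-SVP in the gas phase, 20.4 kcal/mol, is larger than that of partner B, 15.1 kcal/mol. Against this cost stands an electronic interaction energy of -41.0 kcal/mol between the two distorted partners at the transition state at B3LYP-D3(BJ)/def2-SVP in the gas phase. How high, then, is the climb? On the geometries optimised at B3LYP-D3(BJ)/def2-SVP, the saddle point's and those of the minima on both sides, the barrier in electronic energy above the complex of the two partners in the gas phase comes to 9.2 kcal/mol at B3LYP-D3(BJ)/def2-SVP, 11.8 kcal/mol at B3LYP-D3(BJ)/6-31G(d), 10.9 kcal/mol at B3LYP-D3(BJ)/def2-TZVP, 6.2 kcal/mol at PBE0-D3(BJ)/def2-SVP and 13.4 kcal/mol at ωB97M-V/def2-TZVP. The blind forecast of 22.0 kcal/mol for the barrier in electronic energy above the complex of the two partners at ωB97M-V/def2-TZVP//B3LYP-D3(BJ)/def2-SVP in the gas phase lies 8.6 kcal/mol over the calculated value.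

One question remains: how far have the bonds come? Charges are IAO charges and bond orders are Wiberg bond orders in the IAO basis, at B3LYP-D3(BJ)/def2-SVP. For the hydrogen leaving boron there is H8 with a charge of -0.07 e at the reactant end of the path, and then H8 with a charge of 0.04 e at the transition state. The carbonyl oxygen shows O2 with a charge of -0.39 e at the reactant end of the path, and then O2 with a charge of -0.55 e at the transition state. And the bond orders? The bond order of B8-H8 at the transition state, 0.50, is smaller than that of H7-N7, 0.60, and the bond order of H7-O2 at the transition state, 0.29, is smaller than that of H8-C6, 0.44. As for progress on the side of H8, B8-H8 has made 49% of its change in bond order at the transition state, and H8-C6 has made 46% of its change in bond order. On the side of H7, H7-N7 has made 30% of its change in bond order, and H7-O2 has made 31% of its change in bond order. The four forming and breaking bonds have made 39% of their change in bond order on average. The blind forecast that the transition state would be central does not hold: this is an early transition state.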